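What the forecaster had in this case were the structures, the bonds that change, the level, the medium and the question; what it lacked was any number from the calculation. The step as drawn is `CC[C:7](/[CH:1]=[CH:2]\C)=[O:8].C1[CH:5]=[CH:9]1>>CC[C:7]1=[CH:1][C@H:2](C)[C@H:5]2C[C@H:9]2[O:8]1`. The step drawn here, read from left to right, is a hetero-Diels-Alder reaction of a heterodiene with an alkene. Partner A is `C/[CH:2]=[CH:1]\[C:7](=[O:8])CC`, which bears C1, C2, C7 and O8, and partner B is `[CH:9]1=[CH:5]C1`, which bears C5 and C9.

The drawing can be read directly. C2 carries a methyl group and C7 an ethyl group, while C5 and C9 are the two doubly bonded carbons of a three-membered ring. Two bonds form, C2-C5 and O8-C9, and they close a six-membered ring in the product, fused to the three-membered ring that C5 and C9 keep. In the same step C1-C7 rises to a double bond, whereas C2-C1, C7-O8 and C5-C9 each drop to a single bond.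

The forecaster judged C2 to be the electron-poor end of the conjugated system and expected bonding from it to C5 to lead. The forecaster reasoned that O8 would be a much weaker bond-forming partner toward an alkene carbon, so O8-C9 should stay considerably longer at the transition state. The forecaster thought that a simple enone would be a poor heterodiene and that a plain alkene would react only reluctantly. The forecaster reasoned that the three-membered ring of partner B would release energy as its carbons rehybridized, and it argued that its double bond would be unusually available. That release should bring the barrier well under that of an ordinary alkene. The forecaster concluded that the step would be strongly downhill and that the transition state would come early.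

Now the calculation. The path runs in one stage. At the transition state the reacting atoms form a ring of six atoms, in the endo arrangement. How long are the two forming bonds there? The optimised structure has a C2-C5 distance of 2.14 Å at the transition state, and the forecast of 2.15 Å for C2-C5 is 0.01 Å longer than the calculated value and counts as a hit. At the oxygen end of the ring stands an O8-C9 distance of 2.27 Å. The forecast of 2.45 Å for O8-C9 is 0.18 Å longer than the calculated value. The product ring carries a C2-C5 distance of 1.52 Å at the product end of the path and an O8-C9 distance of 1.40 Å.

Lengths give one view of the saddle point, and electron counts give another: charges are IAO charges and bond orders are Wiberg bond orders in the IAO basis, at B3LYP-D3(BJ)/def2-SVP. O8 has a charge of -0.43 e on O8 at the reactant end of the path and then a charge of -0.45 e on O8 at the transition state. C9 has a charge of -0.13 e on C9 at the reactant end of the path and then a charge of -0.05 e on C9 at the transition state.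

How far have the bonds come? The two new contacts show a C2-C5 bond order of 0.36 and an O8-C9 bond order of 0.21. Within partner A the computed structure has a C1-C7 bond order of 1.25, a C2-C1 bond order of 1.47 and a C7-O8 bond order of 1.57, and in partner B stands a C5-C9 bond order of 1.54. C2-C5 stands at 36% of its change in bond order, and O8-C9 stands at 22% of its change in bond order. On average the two forming bonds stand at 29% of their change in bond order. The blind forecast that the transition state would be early holds: this is an early transition state.

Energies come next: unless something else is named, an energy here is an electronic energy at ωB97M-V/def2-TZVP on geometries from B3LYP-D3(BJ)/def2-SVP in the gas phase and a barrier is counted from the separated molecules. Across the whole step the calculation gives a -53.4 kcal/mol reaction energy at ωB97M-V/def2-TZVP//B3LYP-D3(BJ)/def2-SVP in the gas phase, in electronic energy, between the separate, relaxed molecules of the two sides. On the frontier orbitals of the two partners, the gap from the HOMO of partner A to the LUMO of partner B at B3LYP-D3(BJ)/def2-SVP, 6.7 eV, is larger than the gap from the HOMO of partner B to the LUMO of partner A at B3LYP-D3(BJ)/def2-SVP, 5.4 eV. The cost of reaching the saddle point can be divided between the partners and their contact. The electronic distortion energy of partner B at B3LYP-D3(BJ)/def2-SVP in the gas phase, 7.8 kcal/mol, is smaller than that of partner A, 15.4 kcal/mol. The 15.4 kcal/mol of electronic energy to distort partner A, the 7.8 kcal/mol of electronic energy to distort partner B and the electronic interaction energy of -13.0 kcal/mol between them add up to the barrier of 10.2 kcal/mol in electronic energy above the separated molecules at B3LYP-D3(BJ)/def2-SVP in the gas phase. For the step itself the final figure is a barrier of 15.5 kcal/mol at ωB97M-V/def2-TZVP//B3LYP-D3(BJ)/def2-SVP in the gas phase, in electronic energy, above the separated molecules. The blind forecast of 18.0 kcal/mol for the barrier in electronic energy above the separated molecules at ωB97M-V/def2-TZVP//B3LYP-D3(BJ)/def2-SVP in the gas phase lies 2.5 kcal/mol over the calculated value.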